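Start at the reactant end of the path, before any bond has started to change. The step as drawn is `C[Si:8](C)(C)[N:9]1C[C@H](C=O)[C:6]1=[O:4]>>C[Si:8](C)(C)[O:4][C:6]1=[N:9]C[C@@H]1C=O`. As drawn, from left to right, this step is a 1,3-shift of a silyl group from nitrogen to oxygen.

Read the left side atom by atom. The reactant is `C[Si:8](C)(C)[N:9]1C[C@H](C=O)[C:6]1=[O:4]`. It is a lactam, built on a four-membered ring of three carbons and one nitrogen. N9 is the ring nitrogen, and it holds three neighbours: Si8, the ring methylene and the carbonyl carbon C6. Si8 bears three methyl groups, and its fourth bond goes to N9. C6 is joined to N9, to the oxygen O4 outside the ring by a double bond, and to the ring carbon on its other side. That ring carbon carries one hydrogen and a formyl group, which places an aldehyde right next to C6. The ring methylene closes the loop back to N9.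

Now the right side. The product is `C[Si:8](C)(C)[O:4][C:6]1=[N:9]C[C@@H]1C=O`. The trimethylsilyl group stands on O4, and O4 is joined to C6 by a single bond. N9 holds just two neighbours, C6 and the ring methylene. The formyl group and its ring carbon keep the same connections as on the left. The ring has four members on both sides of the arrow, and on the right it holds a carbon-nitrogen double bond in place of the lactam carbonyl.

Going through the bonds one at a time settles what has to happen. Si8-O4 forms. Si8-N9 breaks. N9-C6 rises to a double bond. C6-O4 drops to a single bond. The silicon changes its partner between the two ends of the chain N9, C6, O4, and C6 is bonded to both ends on both sides of the arrow. The three methyl groups stay on Si8 the whole way. The path runs from the saddle point down to these two structures.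

Counted from the minimum at the reactant end of the path, the energies are electronic, at B3LYP-D3(BJ)/def2-SVP in the gas phase; how far a bond has come is measured by the share made of its change in Wiberg bond order from end to end of the path. The barrier comes to 40.8 kcal/mol, the reaction energy to +13.8 kcal/mol. The saddle point in numbers: Si8-O4 2.10 Å (bond order 0.35) and Si8-N9 2.17 Å (bond order 0.40). There the two forming and breaking bonds have come 51% of their way on the mean; in its class, 46 steps computed alike, the median is 51% and eight of ten lie between 48% and 55%: this step lies inside that span. Of these steps the half with a reaction energy of +9.2 kcal/mol or under has its saddle points at a median of 49%, the other half at 53%: in this class the bonds have come less far at the saddle points of the less uphill steps; this step is of the more uphill half. Three classes computed alike, in the order of their median reaction energies, each with that median and with the median of how far the bonds have come at its saddle points: 410 steps of the kind a 1,3-dipolar cycloaddition of a nitrile sulfide to an alkene: -33.6 kcal/mol, 27%; 43 steps of the kind a retro-Diels-Alder loss of an alkene from a bicyclooctadiene to an arene: -10.3 kcal/mol, 50%; this step's own class, 46 steps: +9.2 kcal/mol, 51%. At the more reliable ωB97M-V/def2-TZVP the median reaction energy for the 1,3-dipolar cycloaddition of a nitrile sulfide to an alkene would be about -44 kcal/mol in place of -33.6 kcal/mol.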